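`C[N+:7](C)([O-:4])[CH2:3]/[CH:2]=[CH:1]/c1ccc(C#N)cc1>>C[N:7](C)[O:4][C@@H:1](c1ccc(C#N)cc1)[CH:2]=[CH2:3]`

`C[N+:7](C)([O-:4])[CH2:3]/[CH:2]=[CH:1]/c1cc(F)cc(F)c1>>C[N:7](C)[O:4][C@H:1](c1cc(F)cc(F)c1)[CH:2]=[CH2:3]`

The two reactions drawn here belong to one class: read from left to right, each is a [2,3]-Meisenheimer rearrangement of an allylic amine oxide.

Same in both members: the amine oxide head and the three-carbon allyl chain. N7 carries two methyl groups, a formal positive charge and O4, which has the formal negative charge. N7 is also bonded to the methylene carbon C3, C3 to C2, and C2 is double bonded to C1. So O4 and C1 sit at the two ends of a five-atom chain running O4, N7, C3, C2, C1.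

Bond changes, the same for both: C1-O4 forms and C3-N7 breaks. In the same step, C2-C3 rises to a double bond and C1-C2 drops to a single bond. The nitrogen-oxygen bond stays in place, and so do both methyl groups on nitrogen.

The one thing that differs is the aryl group on C1, and C1 is an atom that gains a bond, so the ring is attached directly to a reacting atom. The 4-cyanophenyl member has a cyano group para to C1 on that ring. The 3,5-difluorophenyl member has two fluorine atoms there, both meta to C1. These ring substituents themselves stand off the reacting atoms, out on the ring.

Each product is a neutral hydroxylamine derivative: the dimethylamino nitrogen N7 is bonded to O4, and O4 to C1. C1 now carries hydrogen, its aryl group and a vinyl group made of C2 and C3, and it is a stereocentre as drawn.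

The kind of energy and the medium stay the same throughout: electronic energy, in the gas phase; either member's barrier starts from the reactant at its lowest located minimum; two barriers that lie 1.0 kcal/mol or less apart count as too close to call; the energies at both levels rest on the geometries optimised at B3LYP-D3(BJ)/def2-SVP.

At M06-2X/def2-TZVP, the 4-cyanophenyl member has a barrier of 23.6 kcal/mol and the 3,5-difluorophenyl member one of 21.9 kcal/mol: the 3,5-difluorophenyl member has the lower one, by 1.7 kcal/mol.

The 4-cyanophenyl member's barrier stands at 21.9 kcal/mol and the 3,5-difluorophenyl member's at 20.1 kcal/mol at ωB97M-V/def2-TZVP; the gap is 1.8 kcal/mol, and the lower barrier is the 3,5-difluorophenyl member's.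

With the change of level the 4-cyanophenyl member's barrier moves by -1.7 kcal/mol and the 3,5-difluorophenyl member's by -1.8 kcal/mol; the gap between the two, counted as the 3,5-difluorophenyl member's barrier less the 4-cyanophenyl member's, changes from -1.7 kcal/mol to -1.8 kcal/mol, by 0.1 kcal/mol.

With 40 pairs of 31 reactions of this class counted, the median size of a barrier's move is 1.7 kcal/mol, that of a gap's move 0.1 kcal/mol; 0.3 kcal/mol or less holds for eight of ten gaps; 26 of the pairs have a gap that is called at M06-2X/def2-TZVP: at ωB97M-V/def2-TZVP the order is kept in 25 of these, turned round in none and too close to call in 1; this pair is among those counted.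

For a further pair of this class, the gap at M06-2X/def2-TZVP carries over to ωB97M-V/def2-TZVP as it is, within 0.3 kcal/mol in eight cases of ten; against a gap's 0.1 kcal/mol, a barrier's own median move is 1.7 kcal/mol: twice as much or more; how true either level is lies outside these numbers.

This pair's gap moves by 0.1 kcal/mol, within the 0.3 kcal/mol that eight of ten keep; the order of the two holds, with the 3,5-difluorophenyl member the lower at M06-2X/def2-TZVP as at ωB97M-V/def2-TZVP.

How often such an estimate holds was counted on some computed cases of the class; for further cases it may hold less often.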